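Notes to self on one cycloaddition, starting with what the drawings show. The diene is `C=CC(=C)C`, with labels `C[C:2]([CH:6]=[CH2:3])=[CH2:9]`. C2 carries a methyl group and sits between C9 and C6; the two methylene ends are C3 and C9. The partner is `O=C1C=CC(=O)N1C1CC1`, with labels `O=C1N(C2CC2)C(=O)[CH:7]=[CH:5]1`: a five-membered imide ring whose nitrogen bears a cyclopropyl group. C5 and C7 are joined by the ring's double bond, and each has a carbonyl group as its neighbour.

Reading across to the product `C[C:2]1=[CH:6][CH2:3][C@H:5]2C(=O)N(C3CC3)C(=O)[C@H:7]2[CH2:9]1`: C3-C5 forms and C9-C7 forms, two new bonds. C6-C2 rises to a double bond. C3-C6 drops to a single bond, C2-C9 drops to a single bond, and C5-C7 drops to a single bond. At the saddle point the reacting atoms form a ring of six atoms, and the approach is endo.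

Bookkeeping on method: the saddle point and the minima on both sides were optimised at B3LYP-D3(BJ)/def2-SVP in the gas phase, and each of the other levels is a single point on those geometries.

The open questions: how high is the barrier, and by how much does the number differ once another level is put on the same structures?

Convention for these notes: energies are given in electronic energy at B3LYP-D3(BJ)/def2-SVP in the gas phase, unless something else is named, and a barrier is counted from the separated molecules.

Shifts come before absolute values, taking the two basis sets in turn. For the first of them, in electronic energy in the gas phase, the change from B3LYP-D3(BJ)/def2-SVP to M06-2X/6-31G(d)//B3LYP-D3(BJ)/def2-SVP raises the barrier, counted from the separated molecules, by 2.9 kcal/mol. For the second, in electronic energy in the gas phase, the change from B3LYP-D3(BJ)/def2-SVP to M06-2X/6-311+G(d,p)//B3LYP-D3(BJ)/def2-SVP raises the barrier, counted from the separated molecules, by 4.8 kcal/mol.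

Now the barriers themselves, in the same order of levels. At the geometry's own level the calculation finds a 3.3 kcal/mol barrier in electronic energy above the separated molecules at B3LYP-D3(BJ)/def2-SVP in the gas phase. Next comes a 6.2 kcal/mol barrier in electronic energy above the separated molecules at M06-2X/6-31G(d)//B3LYP-D3(BJ)/def2-SVP in the gas phase. The remaining single point yields an 8.1 kcal/mol barrier in electronic energy above the separated molecules at M06-2X/6-311+G(d,p)//B3LYP-D3(BJ)/def2-SVP in the gas phase.

Reaction energies get their own paragraph. The starting entry is a reaction energy of -52.1 kcal/mol in electronic energy between the separate, relaxed molecules of the two sides at B3LYP-D3(BJ)/def2-SVP in the gas phase. Then there is a reaction energy of -56.3 kcal/mol in electronic energy between the separate, relaxed molecules of the two sides at M06-2X/6-31G(d)//B3LYP-D3(BJ)/def2-SVP in the gas phase. The remaining entry is a reaction energy of -52.1 kcal/mol in electronic energy between the separate, relaxed molecules of the two sides at M06-2X/6-311+G(d,p)//B3LYP-D3(BJ)/def2-SVP in the gas phase.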